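`CC(=O)/[CH:4]=[N+:7](\C)[CH2-:3].C[CH:5]=[CH2:2]`

What does exchanging the methyl group on C5 of the alkene for an acetamido group do to the barrier and to the transition state of this cycloaddition?

The reaction of the methyl member is `CC(=O)/[CH:4]=[N+:7](\C)[CH2-:3].C[CH:5]=[CH2:2]>>CC(=O)[C@@H:4]1[N:7](C)[CH2:3][CH2:2][C@H:5]1C`. The dipole `CC(=O)/[CH:4]=[N+:7](\C)[CH2-:3]` carries an acetyl group on C4 and a methyl group on N7, and C3 is a bare methylene end. The alkene is `C[CH:5]=[CH2:2]` in the methyl member and `CC(=O)N[CH:5]=[CH2:2]` in the acetamido member. In both alkenes, C5 carries the varied group and C2 is a methylene end. The two bonds that form are C4-C5 and C3-C2, in the same step. The varied group thus sits on an atom of a forming bond, C4-C5.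

The forecaster reasoned that the acetyl group would make C4 the electron-poor end of the dipole and leave C3 the electron-rich end, which is probably the wrong way round, as C4 is the enolate-like end and C3 the iminium-like one. It reasoned that the acetamido nitrogen would push density into the double bond and make C2 the electron-rich end of the alkene. On that reasoning, joining C3 to C2 would pair two electron-rich ends, and the forecaster judged that pairing to be mismatched. The forecaster expected the acetamido member to give up part of its conjugation at C5. A methyl group was thought to impose no strong polarity and to have no conjugation to give up. So the forecaster expected the methyl member to have the lower barrier, and it guessed how wide the gap would be.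

Energies are given in electronic energy at ωB97M-V/def2-TZVP//B3LYP-D3(BJ)/def2-SVP in the gas phase and a barrier is counted from the separated molecules, unless something else is named. Each member's transition state is the exo one; the endo paths are not compared here. On the order of the two barriers, the blind forecast that the methyl member would have the lower barrier holds: the barrier in electronic energy above the separated molecules at ωB97M-V/def2-TZVP//B3LYP-D3(BJ)/def2-SVP in the gas phase for the acetamido member, 6.3 kcal/mol, is higher than that for the methyl member, 4.6 kcal/mol. The blind forecast of 2.0 kcal/mol for the gap by which the methyl member would lie below the other, both barriers taken in electronic energy above the separated molecules at ωB97M-V/def2-TZVP//B3LYP-D3(BJ)/def2-SVP in the gas phase, came out 0.3 kcal/mol too large, which counts as a hit. From the methyl group to the acetamido group on C5, the barrier in electronic energy above the separated molecules at ωB97M-V/def2-TZVP//B3LYP-D3(BJ)/def2-SVP in the gas phase of the acetamido member lies 1.7 kcal/mol above that of the methyl member.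

The group stands on C5. The next bond to ask about is C4-C5, then C3-C2. The charges are IAO charges and the bond orders are of Wiberg's kind, in the IAO basis, at B3LYP-D3(BJ)/def2-SVP. The two members are about the same in the share of its change in bond order that C4-C5 has made, the share of its change in bond order that C3-C2 has made and the charge on C3, all at the transition state. The transition state is early in both members.

Now the charge on C5, the atom that carries the varied group. There, the charge on C5 at the transition state of the methyl member, -0.13 e, is more negative than that at the transition state of the acetamido member, -0.06 e. The other alkene carbon, C2, shows -0.31 e on C2 at the transition state of the methyl member against -0.33 e on C2 at the transition state of the acetamido member. The partner of C5 in the dipole, C4, shows -0.19 e on C4 at the transition state of the methyl member against -0.21 e on C4 at the transition state of the acetamido member.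

At the end of the step, the reaction energy in electronic energy between the separate, relaxed molecules of the two sides at ωB97M-V/def2-TZVP//B3LYP-D3(BJ)/def2-SVP in the gas phase for the acetamido member, -59.3 kcal/mol, is higher than that for the methyl member, -61.2 kcal/mol. For the level of the geometries, the barrier in electronic energy above the separated molecules at B3LYP-D3(BJ)/def2-SVP in the gas phase for the methyl member, 0.9 kcal/mol, and that for the acetamido member, 1.0 kcal/mol, are about the same.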